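`N#C[C:3]1=[CH:2]C[CH:1]=[CH:4]1.C[CH:9]=[O:6]>>C[C@@H:9]1[C@@H:1]2C[C@@H:2]([C:3](C#N)=[CH:4]2)[O:6]1`

`N#C[C:3]1=[CH:2]C[CH:1]=[CH:4]1.FC(F)(F)[CH:9]=[O:6]>>N#C[C:3]1=[CH:4][C@@H:1]2C[C@H:2]1[O:6][C@H:9]2C(F)(F)F`

The two reactions drawn here belong to one class: read from left to right, each is a hetero-Diels-Alder reaction of a diene with a heterodienophile.

In the methyl member and the trifluoromethyl member alike, the diene is a cyclopentadiene, a five-membered carbon ring. The ring holds two double bonds, C3-C2 and C1-C4, linked by the single bond C4-C3, and a methylene carbon closes it between C1 and C2. C1 and C2 are the ends of the diene, and C3 and C4 are its inner carbons. A cyano group stands on C3. The heterodienophile is an aldehyde, with C9-O6 as its carbonyl double bond. Two bonds form in each reaction, C1-C9 and C2-O6, and no bond breaks. C9-O6, C3-C2 and C1-C4 each drop to a single bond, and C4-C3 rises to a double bond. The one group that is changed stands on C9, the aldehyde carbon, an atom that gains a bond. The methyl member carries a methyl group there, which makes its aldehyde acetaldehyde; the trifluoromethyl member carries a trifluoromethyl group, which makes its aldehyde trifluoroacetaldehyde. Each product is a bridged bicyclic ether. Its six-membered ring runs through C1, C9, O6, C2, C3 and C4, and the methylene carbon bridges C1 and C2.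

The barriers are told in electronic energy, in the gas phase; no lower barrier is named where the two lie within 1.0 kcal/mol; both members' barriers are counted from the separated molecules; both levels are asked on one set of geometries, optimised at B3LYP-D3(BJ)/def2-SVP. The members are compared by their exo transition states, and the endo ones are left out.

At B3LYP/def2-SVP one finds a barrier of 26.3 kcal/mol for the methyl member and of 17.2 kcal/mol for the trifluoromethyl member; the trifluoromethyl member's is the lower by 9.1 kcal/mol.

At B3LYP-D3(BJ)/def2-SVP, the methyl member has a barrier of 19.6 kcal/mol and the trifluoromethyl member one of 10.3 kcal/mol; between the two lies a gap of 9.3 kcal/mol, the trifluoromethyl member being the lower.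

The change from B3LYP/def2-SVP to B3LYP-D3(BJ)/def2-SVP moves the methyl member's barrier by -6.7 kcal/mol and the trifluoromethyl member's by -6.9 kcal/mol: the gap (the trifluoromethyl member's barrier less the methyl member's) goes from -9.1 kcal/mol to -9.3 kcal/mol and so moves by 0.2 kcal/mol.

For the 509 pairs counted in this class, which 516 reactions make up, the median size of a barrier's move is 7.2 kcal/mol, that of a gap's move 0.3 kcal/mol; 0.8 kcal/mol or less holds for eight of ten gaps; among the 349 pairs with a called gap at B3LYP/def2-SVP the order is the same at B3LYP-D3(BJ)/def2-SVP for 322, the other way round for 2 and too close to call for 25; this pair is among those counted.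

For a further pair of this class, carry the gap over from B3LYP/def2-SVP to B3LYP-D3(BJ)/def2-SVP unchanged and allow 0.8 kcal/mol, which covers eight cases of ten; a single barrier is another matter: its median move, 7.2 kcal/mol, is at least twice the gap's, 0.3 kcal/mol; what is counted is how the change of level carries through a pair, not the error of either level.

Worked on this pair: a move of 0.2 kcal/mol, within the 0.8 kcal/mol that eight of ten keep; and the order stands: the lower barrier is the trifluoromethyl member's at B3LYP/def2-SVP and at B3LYP-D3(BJ)/def2-SVP.

How often such an estimate holds was counted on some computed cases of the class; for further cases it may hold less often.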